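`CC[C:4]1=[CH:3][CH2:9]N(C(C)=O)[CH2:7]1`

I start with the drawing. The ring nitrogen carries an acetyl group. C9 and C7 are both bonded to that nitrogen. I follow H9 on C9 and H7 on C7. C4 carries an ethyl group and is bonded to C7. C3 sits between C9 and C4, and C3 and C4 share the drawn double bond. That gives me the step: `CC[C:4]1=[CH:3][CH2:9]N(C(C)=O)[CH2:7]1>>CC[c:4]1[cH:3][cH:9]n(C(C)=O)[cH:7]1.[H][H]`.

As drawn, from left to right, this step is a loss of dihydrogen from a five-membered ring (a 1,4-elimination across the ring).

I commit to the bond list. H9-C9 breaks. C7-H7 breaks. H9-H7 forms. C9-C3 rises to a double bond, C4-C7 rises to a double bond, and C3-C4 drops to a single bond. The acetyl group and the ethyl group stay in their places.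

From the structures alone, what would one expect? The forecaster reasoned that the two hydrogens would have to approach each other while their bonds to carbon were still largely intact. It reasoned that the ring would have to flatten at C9 and C7. The forecaster argued that these two demands would set the height of the barrier. The forecaster judged C9 and C7 to be nearly equivalent, so it expected a single transition state and no intermediate. The forecaster reasoned that the ethyl group on C4 would slightly enrich the growing C4-C7 pi bond, so it expected C7-H7 to change ahead of H9-C9. The forecaster pictured the hydrogen-hydrogen bond as appreciably formed at the saddle, so it concluded that the transition state would be central.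

Now I walk the path. I fix my terms for that walk. Unless something else is named, an energy here is an electronic energy at B3LYP-D3(BJ)/def2-SVP in the gas phase and a barrier is counted from the minimum at the reactant end of the path. The bond orders are of Wiberg's kind, in the IAO basis.

I watch H9-H7, H9-C9 and C7-H7 on the climb. 27% into the stretch of the path in which the bonds change, the electronic energy at B3LYP-D3(BJ)/def2-SVP in the gas phase stands at 55.0 kcal/mol above the minimum at the reactant end of the path; H9-H7 is 1.25 Å long (bond order 0.24), H9-C9 is 1.42 Å long (0.63), C7-H7 is 1.41 Å long (0.64).

Where does the transition state lie? The transition state comes at 36% of the stretch of the path in which the bonds change. The blind forecast that the transition state would be central holds: judged by how far the bond changes have come at the transition state, 46% on average (under 40% early, over 60% late), the transition state is central; the per cent of the stretch says where it lies on the way, which is another measure.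

How high is that saddle? The calculation gives a barrier of 61.0 kcal/mol at ωB97M-V/def2-TZVP//B3LYP-D3(BJ)/def2-SVP in the gas phase, in electronic energy, above the minimum at the reactant end of the path. On the path itself I read a barrier of 58.2 kcal/mol at B3LYP-D3(BJ)/def2-SVP in the gas phase, in electronic energy, above the minimum at the reactant end of the path. The blind forecast of 43.0 kcal/mol for the barrier in electronic energy above the minimum at the reactant end of the path at B3LYP-D3(BJ)/def2-SVP in the gas phase proved 15.2 kcal/mol too low.

Do H9-C9 and C7-H7 change one after the other? The blind forecast that C7-H7 would change before H9-C9 along the path does not hold: along the path H9-C9 and C7-H7 change together. And at the saddle? At the transition state, H9-C9 and C7-H7 are about equally far along. What about H9-H7? Along the path H9-C9 and H9-H7 change together, and along the path C7-H7 and H9-H7 change together.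

Now the shape of the path. The blind forecast that the path would run in one stage holds: the path has a single stage.

I look at H9-H7 once more, with H9-C9 and C7-H7 beside it. 99% into the stretch of the path in which the bonds change, the electronic energy at B3LYP-D3(BJ)/def2-SVP in the gas phase stands at 28.9 kcal/mol above the minimum at the reactant end of the path; H9-H7 is 0.77 Å long (bond order 0.93), H9-C9 is 2.14 Å long (0.04), C7-H7 is 2.12 Å long (0.05).

The point at 99% of that stretch is not the path's end: its energy stands 13.6 kcal/mol above the minimum at the product end of the path. The step comes with a 15.3 kcal/mol reaction energy at B3LYP-D3(BJ)/def2-SVP in the gas phase, in electronic energy, between the minima at the two ends of the path.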